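`Cc1cc(OC)cc[c:4]1[NH:5][C:1]([c:2]1[cH:3]c(nc2c1cccc2)-c1ccccc1C)=[O:6]`

The rings first: a quinoline holds a methylphenyl ring on the carbon next to its ring nitrogen, and at C2 it holds the amide carbon C1, whose nitrogen N5 carries a third ring through C4, with a methyl group on the ring carbon beside C4 and a methoxy group on the ring carbon opposite C4. `Cc1cc(OC)cc[c:4]1[NH:5][C:1]([c:2]1[cH:3]c(nc2c1cccc2)-c1ccccc1C)=[O:6]`

You asked what moves in this amide. What happens here is a rotation about the carbon-nitrogen bond of an N-aryl amide. On C1 sit O6 and the quinoline, joined through C1-C2, and on N5 sit H5 and the methoxy-bearing ring, joined through C4-N5. Every figure below comes from one calculation. A neural network potential named OrbMol v2 provided both geometries and energies. The drawing leaves several questions open. Which atom holds the side of O6 at each end? What happens to the length of C1-N5 on the way? Does N5 keep its shape at the top of the path? What else turns along with the axis? And what does the passage cost?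

Take the sides first. The side of O6 is held by H5 in the form it leaves and by C4 in the form it reaches. The dihedral angle O6-C1-N5-H5 passes from about 5° in the form it leaves to 68° in the transition state and to about 175° in the form it reaches. At the saddle point the dihedral angle O6-C1-N5-C4 comes to -60°; it is about -175° in the form it leaves and about 0° in the form it reaches. At the transition state H5 and C4 straddle the carbonyl plane and lean toward O6. Now read the bonds at the amide carbon. C1-N5 measures 1.45 Å at the transition state, against 1.37 Å in the form it leaves and 1.36 Å in the form it reaches. C1-O6 reads 1.20 Å at the saddle, against 1.22 Å in the form it leaves and 1.22 Å in the form it reaches. In the form it leaves C1-C2 is 1.50 Å, at the saddle point 1.50 Å, in the form it reaches 1.51 Å. Then look at the nitrogen. At the saddle point the total of the bond angles around N5 comes to about 335°; it is 360° in the form it leaves and 360° in the form it reaches. The potential mimics ωB97M-V with def2-TZVPD. Neighbouring groups take part too. C4-N5 turns as well on the way. The group joined through C1-C2 turns as well. The twist about C1-C2 (zero when flat) goes from about 60° in the form it leaves to about 20° at the saddle point and to about 50° in the form it reaches.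

The last question is the cost. Numbers mean gas-phase electronic energy, measured from the starting form. Crossing the saddle point takes a barrier of 16.6 kcal/mol. The path was traced from one starting conformer. End minus start is 0.7 kcal/mol, too little to call one the lower. Only one of the two ways over the top was followed.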